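`C[N+:4](=[CH2:5])[N-:6]C(=O)C(F)(F)F.C/[CH:3]=[CH:8]\C=O>>C[N:4]1[CH2:5][C@H:8](C=O)[C@H:3](C)[N:6]1C(=O)C(F)(F)F`

`C[N+:4](=[CH2:5])[N-:6]C(=O)C(F)(F)F.C/[CH:3]=[CH:8]\[N+](=O)[O-]>>C[N:4]1[CH2:5][C@H:8]([N+](=O)[O-])[C@H:3](C)[N:6]1C(=O)C(F)(F)F`

The pair shown is made of two reactions of a single class: from left to right as drawn, a 1,3-dipolar cycloaddition of an azomethine imine to an alkene each time.

The single change between the two structures is the group on C8: a formyl group, bound through its carbon, in the formyl member, and a nitro group, bound through its nitrogen, in the nitro member. The left-hand side of each reaction holds two separate molecules. One is the azomethine imine, a chain of C5, N4 and N6. Its C5 is a methylene end doubly bonded to N4, which carries a methyl group and a formal positive charge, and its N6 carries a trifluoroacetyl group and a formal negative charge. The other is an alkene with the double bond C8-C3, in which C3 carries a methyl group. The right-hand side holds one molecule with a five-membered ring. Its ring atoms, read round the ring, are N4, C5, C8, C3 and N6, and N4 and N6 carry no formal charge. The new bonds are C5-C8 and N6-C3, which the left-hand side lacks. No bond is gone as drawn: C5-N4 drops to a single bond, and C8-C3 drops to a single bond. On the left-hand side, the changed group sits on an alkene carbon. On the right-hand side, it sits on C8, an atom of the new bond C5-C8, and next to C3, an atom of the new bond N6-C3.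

A reaction energy is, for both members, the difference between the separate, relaxed molecules of the two sides, left-hand side subtracted from right-hand side; the four reaction energies are electronic energies, computed at B3LYP-D3(BJ)/def2-SVP; two reaction energies within 1.0 kcal/mol of each other are too close to call; otherwise the more negative one is named as the lower; structures are not part of the comparison: reactants and products are the gas-phase ones in both media. The formyl member's reaction energy in the gas phase amounts to -39.1 kcal/mol, the nitro member's to -46.2 kcal/mol; the difference comes to 7.1 kcal/mol, and the lower value belongs to the nitro member. The reaction energies in a conductor-like polarizable continuum model of toluene are -37.0 kcal/mol (the formyl member) and -43.1 kcal/mol (the nitro member); the difference comes to 6.1 kcal/mol, and the lower value belongs to the nitro member. Run the nitro member's reaction forwards and the formyl member's backwards, on paper: the energy of that exchange is the nitro member's reaction energy less the formyl member's. Between the gas phase and the conductor-like model of toluene the shifts in reaction energy are +2.1 kcal/mol for the formyl member, +3.1 kcal/mol for the nitro member; the difference between the two changes by 1.0 kcal/mol, from -7.1 kcal/mol to -6.1 kcal/mol. In this class, where 113 pairs of 146 reactions are counted, a reaction energy shifts by 2.3 kcal/mol in the median, a difference by 0.5 kcal/mol (sizes only); eight in ten differences change by 0.8 kcal/mol at most; ranking is possible in the gas phase for 82 pairs: in the conductor-like model of toluene the ranking comes out the same in 75, opposite in none, too close to call in 7; that count includes this pair. Given a further pair from this class, the difference in the gas phase serves as the estimate in the conductor-like model of toluene, to within 0.8 kcal/mol eight times out of ten; the ranking is kept in 75 of 82 ranked pairs; one reaction energy alone shifts by 2.3 kcal/mol in the median, at least double the 0.5 kcal/mol of a difference; agreement between the two settings is counted; the accuracy of the continuum model is a separate matter. This pair: a change of 1.0 kcal/mol in the difference, outside the 0.8 kcal/mol that covers eight pairs in ten; the nitro member stays the lower member, in the gas phase and in the conductor-like model of toluene.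

How often such an estimate holds was counted on some computed cases of the class; for further cases it may hold less often.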